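A: Start with what sits at the reacting atoms in `COC[C:1]#[C:9][CH2:6][O:7][S:5]C>>COC[C:1](=[C:9]=[CH2:6])[S@:5](C)=[O:7]`. C1 is an alkyne carbon carrying a methoxymethyl group, the other alkyne carbon C9 is joined to the methylene C6, C6 carries O7, and S5 stands between O7 and a methyl group.

B: Which bonds have to change?

A: C1-S5 forms and C6-O7 breaks. C1-C9 drops to a double bond, C9-C6 rises to a double bond, and O7-S5 rises to a double bond. The step drawn here, read from left to right, is a [2,3]-sigmatropic rearrangement of a propargylic sulfenate to an allenyl sulfoxide.

B: What shape does the transition state take?

A: The reacting atoms form a ring of five atoms: S5, O7, C6, C9 and C1.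

B: What would one expect from the structures alone?

A: The forecaster reasoned that the soft sulfur lone pair would reach C1 comfortably. It thought that stretching the long, weak bond to oxygen would cost little. It expected the methoxymethyl group to nudge the barrier upward. Overall the step should be easy.

B: And the driving force?

A: The forecaster argued that the new sulfur-oxygen double bond would be much stronger than the single bond lost. It expected the change from alkyne to allene to be nearly thermoneutral. The product should therefore lie below the reactant.

B: How high is the barrier, then?

A: For the energies, unless something else is named, barriers are counted from the reactant at its lowest located minimum and given in electronic energy, in the gas phase, at ωB97M-V/def2-TZVP//B3LYP-D3(BJ)/def2-SVP. The calculation finds a barrier that comes to 21.0 kcal/mol above the reactant at its lowest located minimum, in electronic energy at ωB97M-V/def2-TZVP//B3LYP-D3(BJ)/def2-SVP in the gas phase. The blind forecast of 17.0 kcal/mol for the barrier in electronic energy above the reactant at its lowest located minimum at ωB97M-V/def2-TZVP//B3LYP-D3(BJ)/def2-SVP in the gas phase was 4.0 kcal/mol too low.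

B: What happens with zero-point energy?

A: The saddle point then has a barrier that comes to 19.2 kcal/mol above the reactant at its lowest located minimum, in electronic energy with zero-point energy at ωB97M-V/def2-TZVP//B3LYP-D3(BJ)/def2-SVP in the gas phase.

B: And enthalpy?

A: Enthalpy brings a barrier that comes to 18.9 kcal/mol above the reactant at its lowest located minimum, in enthalpy at ωB97M-V/def2-TZVP//B3LYP-D3(BJ)/def2-SVP in the gas phase.

B: Free energy?

A: The harmonic treatment gives a barrier that comes to 19.8 kcal/mol above the reactant at its lowest located minimum, in free energy (harmonic, 1 atm) at ωB97M-V/def2-TZVP//B3LYP-D3(BJ)/def2-SVP in the gas phase. With the low modes treated after Grimme, the step has a barrier that comes to 19.5 kcal/mol above the reactant at its lowest located minimum, in free energy (low modes after Grimme, 1 atm) at ωB97M-V/def2-TZVP//B3LYP-D3(BJ)/def2-SVP in the gas phase.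

B: And the standard state? What does it stand for with dissolved molecules?

A: It is the fixed concentration to which every species is referred, in place of a fixed pressure. In that state the harmonic treatment gives a barrier that comes to 19.8 kcal/mol above the reactant at its lowest located minimum, in free energy (harmonic, 1 M) at ωB97M-V/def2-TZVP//B3LYP-D3(BJ)/def2-SVP in the gas phase. The Grimme treatment gives a barrier that comes to 19.5 kcal/mol above the reactant at its lowest located minimum, in free energy (low modes after Grimme, 1 M) at ωB97M-V/def2-TZVP//B3LYP-D3(BJ)/def2-SVP in the gas phase.

B: Where does the step lead?

A: The path ends with a reaction energy of -2.8 kcal/mol between the minima at the two ends of the path, in electronic energy at ωB97M-V/def2-TZVP//B3LYP-D3(BJ)/def2-SVP in the gas phase. The same path carries a reaction energy of 6.8 kcal/mol between the minima at the two ends of the path, in electronic energy at B3LYP-D3(BJ)/def2-SVP in the gas phase. The step closes on a reaction energy of -3.9 kcal/mol between the reactant and the product, each at its lowest located minimum, in electronic energy at ωB97M-V/def2-TZVP//B3LYP-D3(BJ)/def2-SVP in the gas phase. For the end of the path, the blind forecast of -20.0 kcal/mol for the reaction energy in electronic energy between the reactant and the product, each at its lowest located minimum at ωB97M-V/def2-TZVP//B3LYP-D3(BJ)/def2-SVP in the gas phase was 16.1 kcal/mol too low.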